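Look at the two molecules on the board: `Br[C:8]([CH:1]=[CH2:9])=[CH2:5]` and `Fc1ccc(C[CH:7]=[O:3])cc1`. All four paths today start from this same pair, and what differs is how the pair joins. The diene has two terminal carbons, C5 and C9, and the aldehyde offers C7 and O3. Which end of the diene goes to which atom of the aldehyde? One answer is the para orientation, drawn in `Br[C:8]([CH:1]=[CH2:9])=[CH2:5].Fc1ccc(C[CH:7]=[O:3])cc1>>Fc1ccc(C[C@H:7]2[CH2:9][CH:1]=[C:8](Br)[CH2:5][O:3]2)cc1`: C9-C7 and C5-O3 form. The other is the meta orientation, drawn in `Br[C:8]([CH:1]=[CH2:9])=[CH2:5].Fc1ccc(C[CH:7]=[O:3])cc1>>Fc1ccc(C[C@@H:7]2[CH2:5][C:8](Br)=[CH:1][CH2:9][O:3]2)cc1`: C5-C7 and C9-O3 form.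

Either way a six-membered ring with one oxygen closes. C1-C8 rises to a double bond, C9-C1 and C8-C5 drop to single bonds, and C7-O3 drops to a single bond. You can tell the two products apart by walking round the ring from C8, the carbon that carries the bromine. In the para product, `Fc1ccc(C[C@H:7]2[CH2:9][CH:1]=[C:8](Br)[CH2:5][O:3]2)cc1`, C8 is bonded to C5, and C5 is bonded to O3. In the meta product, `Fc1ccc(C[C@@H:7]2[CH2:5][C:8](Br)=[CH:1][CH2:9][O:3]2)cc1`, C8 is again bonded to C5, but C5 is now bonded to C7, the ring carbon that carries the side chain with the fluorinated ring.

Each orientation goes by two names, endo and exo, and that gives you four paths: endo para, endo meta, exo meta and exo para. In all four, the reacting atoms form a ring of six atoms at the transition state. A note for what comes next: the bond orders are of Wiberg's kind, in the IAO basis, at B3LYP-D3(BJ)/def2-SVP. How far have the new bonds come at each saddle point? How high is each barrier? And can you name a winner among the paths?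

Start with the endo para path. Its saddle point has C9-C7 at 2.04 Å and C5-O3 at 2.03 Å at the transition state of the endo para path, and the two forming bonds have made 42% of their change in bond order on average. For the same structure you read off a synchronicity of 0.87 at the transition state of the endo para path.

Now switch the orientation and keep the name. The optimised structure of the endo meta path has C5-C7 at 2.09 Å and C9-O3 at 2.00 Å at the transition state of the endo meta path, and the two forming bonds have made 41% of their change in bond order on average. Alongside that stands a synchronicity of 0.89 at the transition state of the endo meta path.

Stay with the meta orientation and change the name. The exo meta path shows C5-C7 at 2.03 Å and C9-O3 at 2.07 Å at the transition state of the exo meta path, and the two forming bonds have made 41% of their change in bond order on average. Here you find a synchronicity of 0.83 at the transition state of the exo meta path.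

That leaves the exo para path, with C9-C7 at 2.06 Å and C5-O3 at 2.02 Å at the transition state of the exo para path, and the two forming bonds have made 42% of their change in bond order on average. Its saddle point comes with a synchronicity of 0.90 at the transition state of the exo para path.

Where do these saddle points stand along their paths? The transition state is central in all four paths.

Now for the heights. Unless something else is named, barriers are counted from the separated molecules and given in electronic energy, in the gas phase, at ωB97M-V/def2-TZVP//B3LYP-D3(BJ)/def2-SVP. How do the four paths line up on that common zero? In rising order of the barrier in electronic energy above the separated molecules at ωB97M-V/def2-TZVP//B3LYP-D3(BJ)/def2-SVP in the gas phase: the exo meta path, 23.5 kcal/mol, and the endo meta path, 23.6 kcal/mol, about the same; the endo para path, 25.0 kcal/mol, and the exo para path, 25.8 kcal/mol, about the same.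

Put the two meta paths side by side: the barrier in electronic energy above the separated molecules at ωB97M-V/def2-TZVP//B3LYP-D3(BJ)/def2-SVP in the gas phase of the endo meta path and that of the exo meta path lie 0.1 kcal/mol apart, which counts as about the same. For those two, the exo meta path and the endo meta path lie too close to name a winner.

What about the para paths? For the one named endo, the barrier in electronic energy above the separated molecules at ωB97M-V/def2-TZVP//B3LYP-D3(BJ)/def2-SVP in the gas phase of the endo para path lies 1.5 kcal/mol above that of the exo meta path. For the one named exo, the barrier in electronic energy above the separated molecules at ωB97M-V/def2-TZVP//B3LYP-D3(BJ)/def2-SVP in the gas phase of the exo para path lies 2.3 kcal/mol above that of the exo meta path. Over all four paths you have a range of 2.3 kcal/mol between the lowest and the highest value of the barrier in electronic energy above the separated molecules at ωB97M-V/def2-TZVP//B3LYP-D3(BJ)/def2-SVP in the gas phase in the series.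

And the far side of each path, the products? In rising order of the reaction energy in electronic energy between the separate, relaxed molecules of the two sides at ωB97M-V/def2-TZVP//B3LYP-D3(BJ)/def2-SVP in the gas phase: the endo meta path, -30.0 kcal/mol, and the exo meta path, -29.7 kcal/mol, and the endo para path, -29.6 kcal/mol, and the exo para path, -29.4 kcal/mol, about the same.

A second set of barriers sits beside the first, and you can hold the two sets against each other yourself. The endo para path has a barrier of 17.8 kcal/mol in electronic energy above the separated molecules at B3LYP-D3(BJ)/def2-SVP in the gas phase on the endo para path. The endo meta path has a barrier of 17.4 kcal/mol in electronic energy above the separated molecules at B3LYP-D3(BJ)/def2-SVP in the gas phase on the endo meta path. The exo meta path has a barrier of 17.2 kcal/mol in electronic energy above the separated molecules at B3LYP-D3(BJ)/def2-SVP in the gas phase on the exo meta path. The exo para path has a barrier of 19.5 kcal/mol in electronic energy above the separated molecules at B3LYP-D3(BJ)/def2-SVP in the gas phase on the exo para path.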